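`N/[CH:3]=[C:7](/N)[CH:6]=[CH2:4]`

What has to be made and what has to be given up? One bond forms, C3-C4, between the two ends of the four-carbon chain of `N/[CH:3]=[C:7](/N)[CH:6]=[CH2:4]`. Nothing is broken outright. C7-C3 drops to a single bond, C7-C6 rises to a double bond, and C6-C4 drops to a single bond. The chain C3, C7, C6, C4 thereby closes into the carbocycle of `N[CH:3]1[CH2:4][CH:6]=[C:7]1N`, with one amino group on C3 and the other on C7, as they were in the open chain. At the saddle point the reacting atoms form a ring of four atoms.

A structure alone says nothing about cost, and a cost is a number only once its conventions are fixed. Which conventions apply here? The answer is this: unless something else is named, an energy here is an electronic energy at B3LYP-D3(BJ)/def2-SVP in the gas phase, and a barrier is counted from the minimum at the reactant end of the path. The saddle point and the minima on both sides of it were optimised at B3LYP-D3(BJ)/def2-SVP; each other level is a single point on those structures.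

How high is the climb, then, and how does the number look under each of the three levels? In the calculation, keeping the structures of the saddle point and of the minima on both sides as B3LYP-D3(BJ)/def2-SVP gave them, the barrier in electronic energy above the minimum at the reactant end of the path in the gas phase is 44.3 kcal/mol at B3LYP-D3(BJ)/def2-SVP, 44.7 kcal/mol at B3LYP/def2-SVP and 47.4 kcal/mol at M06-2X/def2-TZVP.

A barrier says nothing about where the path ends. What separates the closed product from the open chain? The geometry's own level yields a reaction energy in electronic energy between the minima at the two ends of the path at B3LYP-D3(BJ)/def2-SVP in the gas phase that comes to 5.6 kcal/mol. The single points at the second level return a reaction energy in electronic energy between the minima at the two ends of the path at B3LYP/def2-SVP//B3LYP-D3(BJ)/def2-SVP in the gas phase that comes to 5.3 kcal/mol. The third level brings a reaction energy in electronic energy between the minima at the two ends of the path at M06-2X/def2-TZVP//B3LYP-D3(BJ)/def2-SVP in the gas phase that comes to 4.2 kcal/mol.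

Now the question a sceptic cares about: how much does the barrier move when only the level is exchanged? Taking the levels in the same order, set against B3LYP-D3(BJ)/def2-SVP, B3LYP/def2-SVP//B3LYP-D3(BJ)/def2-SVP moves the barrier, counted from the minimum at the reactant end of the path, by 0.3 kcal/mol, which counts as about the same, both in electronic energy in the gas phase. For the remaining level, set against B3LYP-D3(BJ)/def2-SVP, M06-2X/def2-TZVP//B3LYP-D3(BJ)/def2-SVP raises the barrier, counted from the minimum at the reactant end of the path, by 3.0 kcal/mol, both in electronic energy in the gas phase.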